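`Fc1ccc(/[CH:9]=[CH:8]/[CH2:7][S:6][C:2]#[N:3])cc1`

A fluorophenyl ring sits on C9, and C9 carries a double bond to C8. C8 is joined to the methylene carbon C7, C7 holds S6, and S6 bears the cyano group, with C2 triple-bonded to N3. The step as drawn is `Fc1ccc(/[CH:9]=[CH:8]/[CH2:7][S:6][C:2]#[N:3])cc1>>Fc1ccc([C@@H:9]([N:3]=[C:2]=[S:6])[CH:8]=[CH2:7])cc1`. On the right-hand side the ring still sits on C9, C9 now holds N3, and C2 stands between N3 and S6. N3-C9 forms, S6-C7 breaks, C8-C9 drops to a single bond, C2-N3 drops to a double bond, and C7-C8 and C2-S6 each rise to a double bond. The chain N3, C2, S6, C7, C8, C9 holds six atoms, and N3-C9 joins its two ends.

As drawn, from left to right, this step is a [3,3]-sigmatropic rearrangement of an allylic cyanate or thiocyanate to an isocyanate or isothiocyanate.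

From these structures one would expect the path to run in one stage and pass no intermediate. The forecaster pictured the thiocyanate fragment with partial negative charge and the allyl fragment with partial positive charge. The forecaster reasoned that the ring on C9 should stabilize that positive charge, so S6-C7 would change before N3-C9. The forecaster judged that the transition state would sit midway between the two ends. The forecaster concluded that bond breaking would be advanced at that point and bond formation would be only partly developed. The forecaster argued that the ring should also ease the climb.

Now to the calculation. Bond orders are Wiberg bond orders in the IAO basis and charges are IAO charges. What follows is electronic energy at B3LYP-D3(BJ)/def2-SVP in the gas phase, with each barrier counted from the minimum at the reactant end of the path, wherever nothing else is named.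

Take N3 and C9 near the reactant end: how far apart are they, and how intact is S6-C7? 1% of the way along the stretch of the path in which the bonds change, the electronic energy at B3LYP-D3(BJ)/def2-SVP in the gas phase lies 5.0 kcal/mol above the minimum at the reactant end of the path; N3-C9 measures 2.81 Å (bond order 0.02), S6-C7 measures 1.99 Å (0.83).

How many stages does the path take between here and the other end? The blind forecast that the path would run in one stage holds: the path runs in one stage.

Where does the transition state lie? The transition state is reached at 54% of the stretch of the path in which the bonds change. The blind forecast that the transition state would be central holds: early or late is judged here by the bond orders: on average the two forming and breaking bonds have come 56% of their way at the transition state (early under 40%, late over 60%), which makes it central; the place on the way, in per cent of the stretch, is a second measure.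

Which bond has gone further at that point? At the transition state, N3-C9 is less advanced than S6-C7.

Do S6-C7 and N3-C9 change together, or one after the other? The blind forecast that S6-C7 would change before N3-C9 along the path holds: along the path N3-C9 lags behind S6-C7. S6-C7 has made half of its change by 30% of the stretch of the path in which the bonds change, and N3-C9 has made half of its change by 64% of that stretch.

How high is the climb to that transition state? The calculation gives a 26.0 kcal/mol barrier at ωB97M-V/def2-TZVP//B3LYP-D3(BJ)/def2-SVP in the gas phase, in electronic energy, above the minimum at the reactant end of the path. The path itself has a 17.5 kcal/mol barrier at B3LYP-D3(BJ)/def2-SVP in the gas phase, in electronic energy, above the minimum at the reactant end of the path. The blind forecast of 23.0 kcal/mol for the barrier in electronic energy above the minimum at the reactant end of the path at B3LYP-D3(BJ)/def2-SVP in the gas phase lies 5.5 kcal/mol over the calculated value.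

And what remains of S6-C7 once N3 sits close to C9? 99% of the way along the stretch of the path in which the bonds change, the electronic energy at B3LYP-D3(BJ)/def2-SVP in the gas phase lies 3.1 kcal/mol above the minimum at the reactant end of the path; N3-C9 measures 1.50 Å (bond order 0.89), S6-C7 measures 3.36 Å (0.02).

The point at 99% of that stretch is not the path's end: its energy stands 8.9 kcal/mol above the minimum at the product end of the path. The calculation puts the whole step at a reaction energy of -5.8 kcal/mol at B3LYP-D3(BJ)/def2-SVP in the gas phase, in electronic energy, between the minima at the two ends of the path.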